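Substituents: in `C/[C:6](=[CH:2]/[CH:8]=[CH2:5])[CH:7]=[CH2:3]>>C[C:6]1=[CH:7][CH2:3][CH2:5][CH:8]=[CH:2]1` there is one methyl group, on C6, and every other reacting carbon carries hydrogen alone. The step drawn here, read from left to right, is a 6 pi electrocyclic ring closure.

The reactant, `C/[C:6](=[CH:2]/[CH:8]=[CH2:5])[CH:7]=[CH2:3]`, is an open chain of six carbons, running C3, C7, C6, C2, C8, C5, with three double bonds: C3-C7, C2-C6 and C5-C8. The single bonds C6-C7 and C2-C8 link them. C3 and C5 are the two chain ends, each a methylene end with two hydrogens. C7, C2 and C8 bear one hydrogen each. C6 bears the methyl group and no hydrogen. The methyl group therefore stands two carbons in from the end C3, and neither atom of the new bond carries it. The C2-C6 double bond has its geometry drawn: across it, the methyl group and C8 lie on opposite sides, and C7 and C8 lie on the same side.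

Now across the arrow. C3-C5 forms, between the two methylene ends. The five bonds already in the chain stay in place and change order, and none of them breaks. C3-C7, C2-C6 and C5-C8 each drop to a single bond. C6-C7 and C2-C8 each rise to a double bond. No hydrogen moves.

The product, `C[C:6]1=[CH:7][CH2:3][CH2:5][CH:8]=[CH:2]1`, is a six-membered ring with two double bonds. C3 and C5 are now ring methylene carbons bonded to each other, and the methyl group sits on a ring carbon of the new double bond to C7.

The geometries come from B3LYP-D3(BJ)/def2-SVP; the barriers, electronic energies in the gas phase, count from the reactant at its lowest located minimum. Between B3LYP-D3(BJ)/def2-SVP and ωB97M-V/def2-TZVP this step's barrier moves by +2.1 kcal/mol: from 28.9 kcal/mol to 31.0 kcal/mol. Among the 171 steps of its class computed alike the median move is +1.8 kcal/mol; between +1.0 kcal/mol and +3.1 kcal/mol lie eight of ten: this step lies inside that span. What to allow for on a next step of this class computed alike: 1.3 kcal/mol around the barrier at B3LYP-D3(BJ)/def2-SVP with the class's median added, as in eight of ten or more of these steps. Held against this step: the sum, 30.7 kcal/mol, lies 0.3 kcal/mol from the barrier at ωB97M-V/def2-TZVP, 31.0 kcal/mol: inside the allowance.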